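`FC(F)[CH2:5][OH:6].FC(F)(F)[C:1](c1ccncc1)=[O:2]`

Exam question: how high is the barrier of the step drawn below, and which different numbers can be quoted for its one saddle point?

One partner is an alcohol whose carbon C5 bears the hydroxyl oxygen O6, the hydrogen H5, a second hydrogen and a difluoromethyl group; O6 bears H6. The other partner is a ketone whose carbonyl carbon C1 bears O2, a trifluoromethyl group and a pyridine ring, joined through the ring carbon opposite the nitrogen. The reaction as drawn is `FC(F)[CH2:5][OH:6].FC(F)(F)[C:1](c1ccncc1)=[O:2]>>FC(F)[CH:5]=[O:6].FC(F)(F)[C@@H:1](c1ccncc1)[OH:2]`. The step drawn here, read from left to right, is an uncatalysed transfer of two hydrogens from an alcohol to a carbonyl group.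

Reading the labels, H5-C5 and O6-H6 break, while H5-C1 and H6-O2 form. C5-O6 rises to a double bond and C1-O2 drops to a single bond. The alcohol becomes an aldehyde that still carries the difluoromethyl group, and the ketone becomes an alcohol that still carries the trifluoromethyl group and the pyridine ring.

Three questions stay open. How high is the saddle point above the two separated molecules? How far does that number move when the structures stay fixed and the level changes? What happens to it in a continuum solvent?

For the reference number, here the level is ωB97M-V/def2-TZVP//B3LYP-D3(BJ)/def2-SVP in the gas phase, energies are told in electronic energy and a barrier is measured from the separated molecules, save where something else is named. For this saddle point the calculation gives a 31.7 kcal/mol barrier above the separated molecules, in electronic energy at ωB97M-V/def2-TZVP//B3LYP-D3(BJ)/def2-SVP in the gas phase.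

Now the level of theory. Keeping the structures of the saddle point and of the minima on both sides as B3LYP-D3(BJ)/def2-SVP gave them, the barrier in electronic energy above the separated molecules in the gas phase is 21.5 kcal/mol at B3LYP-D3(BJ)/def2-SVP, 25.2 kcal/mol at B3LYP-D3(BJ)/6-31G(d), 28.7 kcal/mol at M06-2X/6-31G(d), 30.9 kcal/mol at ωB97X-D/6-311+G(d,p) and 31.7 kcal/mol at ωB97M-V/def2-TZVP. First, in electronic energy in the gas phase, the change from B3LYP-D3(BJ)/def2-SVP to B3LYP-D3(BJ)/6-31G(d)//B3LYP-D3(BJ)/def2-SVP raises the barrier, counted from the separated molecules, by 3.7 kcal/mol. Next, in electronic energy in the gas phase, the change from B3LYP-D3(BJ)/def2-SVP to M06-2X/6-31G(d)//B3LYP-D3(BJ)/def2-SVP raises the barrier, counted from the separated molecules, by 7.2 kcal/mol. Third, in electronic energy in the gas phase, the change from B3LYP-D3(BJ)/def2-SVP to ωB97X-D/6-311+G(d,p)//B3LYP-D3(BJ)/def2-SVP raises the barrier, counted from the separated molecules, by 9.4 kcal/mol.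

Solvent comes last, with two continuum models for each of two solvents. For acetonitrile, the barrier, counted from the separated molecules, rises by 2.0 kcal/mol on the way from the gas phase into a conductor-like polarizable continuum model of acetonitrile, at B3LYP-D3(BJ)/def2-SVP, in electronic energy. With the other acetonitrile model, the barrier, counted from the separated molecules, rises by 1.2 kcal/mol on the way from the gas phase into the SMD (solvation model based on density) continuum model of acetonitrile, at B3LYP-D3(BJ)/def2-SVP, in electronic energy. Turning to toluene, the barrier, counted from the separated molecules, rises by 1.2 kcal/mol on the way from the gas phase into a conductor-like polarizable continuum model of toluene, at B3LYP-D3(BJ)/def2-SVP, in electronic energy. With the other toluene model, the barrier, counted from the separated molecules, rises by 1.2 kcal/mol on the way from the gas phase into the SMD (solvation model based on density) continuum model of toluene, at B3LYP-D3(BJ)/def2-SVP, in electronic energy.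

The remaining matter is where the step leads. The calculation finds a reaction energy that comes to 7.6 kcal/mol between the minima at the two ends of the path, in electronic energy at B3LYP-D3(BJ)/def2-SVP in the gas phase. The step has a reaction energy that comes to 6.0 kcal/mol between the minima at the two ends of the path, in electronic energy at ωB97M-V/def2-TZVP//B3LYP-D3(BJ)/def2-SVP in the gas phase.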